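A: Take `C[C:4]1=[CH:2][C@@H:9](C)[S:1](=O)(=O)[CH2:6]1>>C[C:4](/[CH:2]=[CH:9]/C)=[CH2:6].O=[S:1]=O`. Two bonds to sulfur have to go: C9-S1 breaks and C6-S1 breaks. Among the carbons, C9-C2 rises to a double bond, C4-C6 rises to a double bond, and C2-C4 drops to a single bond. The ring opens, one methyl group stays on C4, another stays on C9, and the two oxygens leave with S1.

B: The one double bond of the ring becomes two in the open chain, and the sulfur leaves as a molecule of its own. How is the step classed?

A: As drawn, from left to right, this step is a cheletropic loss of sulfur dioxide from a 3-sulfolene to a diene.

B: Then the questions. How high is the barrier of this step? One saddle point can be quoted with several numbers, all correct, so which one do we mean? How far does that number move when the geometries stay and the energy method changes? How far does it move when a continuum surrounds the molecule? And where does the path end?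

A: Each barrier number needs its convention stated. Energies are given in electronic energy at ωB97M-V/def2-TZVP//B3LYP-D3(BJ)/def2-SVP in the gas phase, unless something else is named, and a barrier is counted from the reactant at its lowest located minimum.

B: With that settled, how high does the step climb?

A: For the loss of sulfur dioxide from this ring, the calculation finds a barrier in electronic energy above the reactant at its lowest located minimum at ωB97M-V/def2-TZVP//B3LYP-D3(BJ)/def2-SVP in the gas phase that comes to 33.1 kcal/mol.

B: Now hold the structures of the saddle point and of both ends still, and swap only the method used for the energy. What comes out of that?

A: Keeping the structures of the saddle point and of the minima on both sides as B3LYP-D3(BJ)/def2-SVP gave them, the barrier in electronic energy above the reactant at its lowest located minimum in the gas phase is 19.8 kcal/mol at B3LYP-D3(BJ)/def2-SVP, 21.6 kcal/mol at B3LYP/6-31G(d), 26.8 kcal/mol at PBE0-D3(BJ)/def2-SVP, 28.3 kcal/mol at ωB97X-D/def2-SVP and 33.1 kcal/mol at ωB97M-V/def2-TZVP.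

B: The structures came from one method, and that method gives its own barrier. What does each other method do against it, taken one at a time?

A: Set against B3LYP-D3(BJ)/def2-SVP, B3LYP/6-31G(d)//B3LYP-D3(BJ)/def2-SVP raises the barrier, counted from the reactant at its lowest located minimum, by 1.8 kcal/mol, both in electronic energy in the gas phase. Next, set against B3LYP-D3(BJ)/def2-SVP, PBE0-D3(BJ)/def2-SVP//B3LYP-D3(BJ)/def2-SVP raises the barrier, counted from the reactant at its lowest located minimum, by 6.9 kcal/mol, both in electronic energy in the gas phase. Then, set against B3LYP-D3(BJ)/def2-SVP, ωB97X-D/def2-SVP//B3LYP-D3(BJ)/def2-SVP raises the barrier, counted from the reactant at its lowest located minimum, by 8.4 kcal/mol, both in electronic energy in the gas phase.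

B: That leaves the medium. Everything so far has the molecule alone. What happens to the barrier when a continuum stands around it, with the method of the structures kept?

A: Start with one solvent and its two models. Going from the gas phase to a conductor-like polarizable continuum model of acetonitrile at B3LYP-D3(BJ)/def2-SVP, in electronic energy, moves the barrier, counted from the reactant at its lowest located minimum, by 0.3 kcal/mol, which counts as about the same, and going from the gas phase to the SMD (solvation model based on density) continuum model of acetonitrile at B3LYP-D3(BJ)/def2-SVP, in electronic energy, moves the barrier, counted from the reactant at its lowest located minimum, by 0.2 kcal/mol, which counts as about the same.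

B: And the other solvent, again with two models?

A: Going from the gas phase to a conductor-like polarizable continuum model of toluene at B3LYP-D3(BJ)/def2-SVP, in electronic energy, moves the barrier, counted from the reactant at its lowest located minimum, by 0.2 kcal/mol, which counts as about the same, and going from the gas phase to the SMD (solvation model based on density) continuum model of toluene at B3LYP-D3(BJ)/def2-SVP, in electronic energy, moves the barrier, counted from the reactant at its lowest located minimum, by 0.1 kcal/mol, which counts as about the same.

B: Last question: where does the path end, once the sulfur has left and the open chain stands beside it?

A: The step closes with a 15.1 kcal/mol reaction energy in electronic energy between the minima at the two ends of the path at ωB97M-V/def2-TZVP//B3LYP-D3(BJ)/def2-SVP in the gas phase.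

B: And the same two ends with the method that made the structures?

A: Those ends carry a 2.5 kcal/mol reaction energy in electronic energy between the minima at the two ends of the path at B3LYP-D3(BJ)/def2-SVP in the gas phase.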